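Which bonds change in the step `C[Si](C)(C)O[CH2:6][CH2:2][O:9][C:4](C)=[O:3]>>C[C:4]([OH:3])=[O:9].C[Si](C)(C)O[CH:6]=[CH2:2]`, and what barrier does it carry? The step drawn here, read from left to right, is an ester pyrolysis (syn elimination of an acid from a carboxylic or carbonic ester). One bond has to be made, H6-O3, and two have to be broken, H6-C6 and C2-O9. The reactant `C[C:4](=[O:3])[O:9][CH2:2][CH2:6]O[Si](C)(C)C` is an ester of acetic acid. Its carbonyl carbon C4 carries a methyl group, the doubly bonded oxygen O3 and the singly bonded oxygen O9. O9 links C4 to the methylene carbon C2, which carries two hydrogens and is bonded to C6. C6 carries H6, a second hydrogen and an oxygen that bears a trimethylsilyl group. H6 and O9 therefore stand on neighbouring carbons, and the silyloxy group stands on the carbon that loses H6. The bonds of that oxygen and of its silicon stay as drawn. H6 leaves C6 for O3, the carbonyl oxygen, and O9 leaves C2 and stays bonded to C4. At the saddle point the reacting atoms H6, O3, C4, O9, C2 and C6 form a ring of six atoms. The ester gives two molecules, acetic acid `C[C:4](=[O:9])[OH:3]` and the vinyl silyl ether `[CH2:2]=[CH:6]O[Si](C)(C)C`. C6-C2 rises to a double bond, so C6 now bears one hydrogen and the silyloxy oxygen, and C2 bears two hydrogens. O9-C4 rises to a double bond, C4-O3 drops to a single bond, and O3 now bears the former H6. Both barriers are electronic energies in the gas phase, counted from the reactant at its lowest located minimum, on geometries from B3LYP-D3(BJ)/def2-SVP. This step's barrier reads 52.6 kcal/mol at B3LYP/def2-SVP and 50.4 kcal/mol at B3LYP-D3(BJ)/def2-SVP, a move by -2.2 kcal/mol. Of its class 151 steps are computed alike: for them that move has a median of -0.2 kcal/mol, and eight of ten lie between -1.1 kcal/mol and +0.7 kcal/mol: this step lies under the lower end of that span. The class's median move, -0.2 kcal/mol, is small: what counts on a next step of this class computed alike is the allowance: the barrier at B3LYP/def2-SVP with the median added came within 0.9 kcal/mol of the barrier at B3LYP-D3(BJ)/def2-SVP in eight of ten or more of these steps. This step's own sum, 52.4 kcal/mol, misses its barrier at B3LYP-D3(BJ)/def2-SVP by 2.0 kcal/mol: more than the allowance; taken as it is, the barrier at B3LYP/def2-SVP misses that at B3LYP-D3(BJ)/def2-SVP by 2.2 kcal/mol; this step is one of the 151 steps counted.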